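The ring of atoms in which the bonds change has five members at the transition state, and the drawn reaction tells which five: `Br[C:3]#[N+:1][O-:2].O=C1CC[CH:7]=[C:6]1Br>>O=C1CC[C@H:7]2[O:2][N:1]=[C:3](Br)[C@@:6]12Br`. I read it the way I read any scheme on a colleague's whiteboard, starting with what goes into the flask. One partner is `[O-:2][N+:1]#[C:3]Br`, a nitrile oxide: bromine sits on C3, C3 is triple-bonded to N1, and N1 is joined to O2, with a formal plus on N1 and a formal minus on O2. The other partner is `O=C1CC[CH:7]=[C:6]1Br`, a cyclopentenone. Its C6 carries a bromine and stands next to the ketone carbon. C6 is double-bonded to C7, and C7 carries one hydrogen and is joined to the first of the two methylene carbons of the ring.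

Now follow the arrow. C3 of the nitrile oxide meets C6, the ring carbon with the bromine, and the new bond C3-C6 forms. O2 meets C7, the ring carbon with the hydrogen, and the new bond O2-C7 forms. That closes a new ring through C3, N1, O2, C7 and C6. C6-C7 drops to a single bond. C3-N1 goes from triple to double, and O2-N1 is drawn single on both sides of the arrow. Every atom on the left turns up on the right, so the product `O=C1CC[C@H:7]2[O:2][N:1]=[C:3](Br)[C@@:6]12Br` is a plain adduct of the two partners, and it carries no formal charge. C6 ends up with bromine, the ketone carbon, C3 and C7 around it; C7 ends up with hydrogen, O2, C6 and a methylene carbon. Both are stereocentres as drawn. The ketone and both carbon-bromine bonds stay as they were.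

No structure was relaxed in a solvent: each number there rests on single points at the gas-phase geometries and is set against the gas phase; energies are electronic, at B3LYP-D3(BJ)/def2-SVP, the barrier counted from the complex of the two partners; 0.5 kcal/mol or less counts as about the same. For this step the calculation finds a barrier of 14.0 kcal/mol in the gas phase. For acetonitrile, the conductor-like model lowers the barrier by 0.1 kcal/mol; SMD lowers it by 0.6 kcal/mol: the first counts as about the same as in the gas phase. For toluene, the conductor-like model lowers the barrier by 0.1 kcal/mol; SMD lowers it by 0.1 kcal/mol: both count as about the same as in the gas phase. In the conductor-like model the barrier comes out about the same in acetonitrile and in toluene: 0.0 kcal/mol apart. C6 and C7 are the two carbons shared by both rings of the product. By charge is meant the IAO charge. The labelled atoms are C3, N1 and O2 of the nitrile oxide and C6 and C7 of the cyclopentenone: C3-C6 and O2-C7 form there, C6-C7 drops to a single bond, and C3-N1 goes from triple to double. At the transition state the labelled atoms bear 0.25 e less charge, signs aside, than at the reactant end of the path. Of every 100 steps computed alike whose labelled atoms bear over 0.10 e less charge, signs aside, at the transition state, acetonitrile in the conductor-like model lowers the barrier in 31, leaves it about the same in 38 and raises it in 31: this step is one of the 38 with about the same barrier; in SMD acetonitrile lowers this step's barrier.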